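Bonds to account for in `C/[C:5]([CH3:3])=[C:2](\C)[CH-:7][N+:9]#[C:8]c1cccc(C#N)c1>>C[C:5](=[CH2:3])/[C:2](C)=[CH:7]\[N:9]=[CH:8]\c1cccc(C#N)c1`: H3-C8 forms and H3-C3 breaks.

As drawn, from left to right, this step is a [1,6] shift of hydrogen from a methyl group, cis to the dipole on the far carbon of the vinyl group, to the nitrile carbon of a C-vinyl nitrile ylide, giving a 2-azatriene.

Reading the left side: C3 is a methyl carbon on C5, and C5 is double-bonded to C2. C2 carries its own methyl group and is joined to C7, the carbon with the formal minus charge. C7 is bonded to N9, which has the formal plus charge and a triple bond to C8, and C8 holds the benzene ring with the cyano group. Reading the right side: no formal charges remain, C3-C5 rises to a double bond, C2-C7 rises to a double bond and C5-C2 drops to a single bond. The former H3 now sits on C8, which bears the ring and a double bond to N9. So a hydrogen passes from one end of the chain C3, C5, C2, C7, N9, C8 to the other.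

Open questions. How high is the saddle point between these two structures? How much does that number change from level to level? And what is the energy gap between the two ends?

The saddle point and the minima on both sides were optimised at B3LYP-D3(BJ)/def2-SVP in the gas phase, and every other level in these notes is a single point on those geometries. For the numbers below, the level is B3LYP-D3(BJ)/def2-SVP in the gas phase, the energies are given in electronic energy and a barrier is counted from the reactant at its lowest located minimum, unless something else is named.

Shifts before barriers, taken one level at a time. Start with the pair that shares a functional name and differs in basis set. In electronic energy in the gas phase, the change from B3LYP-D3(BJ)/def2-SVP to M06-2X/6-311+G(d,p)//B3LYP-D3(BJ)/def2-SVP raises the barrier, counted from the reactant at its lowest located minimum, by 3.6 kcal/mol. With the second basis set of that pair, in electronic energy in the gas phase, the change from B3LYP-D3(BJ)/def2-SVP to M06-2X/def2-TZVP//B3LYP-D3(BJ)/def2-SVP raises the barrier, counted from the reactant at its lowest located minimum, by 4.1 kcal/mol. Then another functional on that second basis set: in electronic energy in the gas phase, the change from B3LYP-D3(BJ)/def2-SVP to PBE0-D3(BJ)/def2-TZVP//B3LYP-D3(BJ)/def2-SVP moves the barrier, counted from the reactant at its lowest located minimum, by 0.2 kcal/mol: the two values count as about the same. One further functional, on the basis set the pair opened with: in electronic energy in the gas phase, the change from B3LYP-D3(BJ)/def2-SVP to ωB97X-D/6-311+G(d,p)//B3LYP-D3(BJ)/def2-SVP raises the barrier, counted from the reactant at its lowest located minimum, by 2.0 kcal/mol.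

Now the barriers themselves, in the same order of levels, with the geometry's own level at the head of the list. With the saddle point and the minima on both sides kept as optimised at B3LYP-D3(BJ)/def2-SVP, the barrier in electronic energy above the reactant at its lowest located minimum in the gas phase comes to 11.6 kcal/mol at B3LYP-D3(BJ)/def2-SVP, 15.2 kcal/mol at M06-2X/6-311+G(d,p), 15.7 kcal/mol at M06-2X/def2-TZVP, 11.4 kcal/mol at PBE0-D3(BJ)/def2-TZVP and 13.6 kcal/mol at ωB97X-D/6-311+G(d,p).

Now the gap between the two ends of the path, product against reactant, again in that order. The step comes out with a reaction energy of -25.6 kcal/mol in electronic energy between the reactant and the product, each at its lowest located minimum at B3LYP-D3(BJ)/def2-SVP in the gas phase. Next comes a reaction energy of -27.9 kcal/mol in electronic energy between the reactant and the product, each at its lowest located minimum at M06-2X/6-311+G(d,p)//B3LYP-D3(BJ)/def2-SVP in the gas phase. After that stands a reaction energy of -27.7 kcal/mol in electronic energy between the reactant and the product, each at its lowest located minimum at M06-2X/def2-TZVP//B3LYP-D3(BJ)/def2-SVP in the gas phase. The list goes on with a reaction energy of -25.9 kcal/mol in electronic energy between the reactant and the product, each at its lowest located minimum at PBE0-D3(BJ)/def2-TZVP//B3LYP-D3(BJ)/def2-SVP in the gas phase. It closes with a reaction energy of -26.9 kcal/mol in electronic energy between the reactant and the product, each at its lowest located minimum at ωB97X-D/6-311+G(d,p)//B3LYP-D3(BJ)/def2-SVP in the gas phase.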